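`c1cc([C:9]([CH:6]=[C:2]=[O:4])=[O:7])co1.C[CH:8]=[O:1]`

In the ketene, the carbon C9 carries a furan ring and the carbonyl oxygen O7, and it is joined to C6, which bears one hydrogen and is double-bonded to C2; C2 in turn is double-bonded to O4. In the aldehyde, C8 carries a methyl group and one hydrogen and is double-bonded to O1. The reaction as drawn is `c1cc([C:9]([CH:6]=[C:2]=[O:4])=[O:7])co1.C[CH:8]=[O:1]>>C[C@@H:8]1[O:7][C:9](c2ccoc2)=[CH:6][C:2](=[O:4])[O:1]1`. The step drawn here, read from left to right, is a [4+2] cycloaddition of an alpha-oxoketene with a carbonyl compound to a 1,3-dioxin-4-one. Two bonds form, O7-C8 and C2-O1. Along the chain, C9-C6 rises to a double bond, while O7-C9 and C6-C2 each drop to a single bond, and C8-O1 drops to a single bond as well. The product `C[C@H]1OC(=O)C=C(c2ccoc2)O1` holds a six-membered ring.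

From these structures one would expect C2 to be strongly electrophilic and O1 to attack it. The forecaster reasoned that O7 would be made nucleophilic by conjugation through C6 and would close onto C8. It argued that the step should be easy because the lone pairs of O1 and O7 would point at orthogonal pi systems and no twist into a boat would be needed. The forecaster reasoned that two double bonds would be traded for two carbon-oxygen single bonds and a new ring. It expected the loss of the ketene's high energy to outweigh the sacrificed conjugation, so the reaction should run clearly downhill.

How high does the saddle point stand? Several numbers describe this one structure, and each belongs to its own convention. In what follows, the level is ωB97M-V/def2-TZVP//B3LYP-D3(BJ)/def2-SVP in the gas phase and the energies are given in electronic energy, unless something else is named; a barrier is counted from the separated molecules. The calculation places the saddle point at a 2.1 kcal/mol barrier in electronic energy above the separated molecules at ωB97M-V/def2-TZVP//B3LYP-D3(BJ)/def2-SVP in the gas phase. The blind forecast of 10.0 kcal/mol for the barrier in electronic energy above the separated molecules at ωB97M-V/def2-TZVP//B3LYP-D3(BJ)/def2-SVP in the gas phase was 7.9 kcal/mol too high.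

The next rung of the ladder is a 3.9 kcal/mol barrier in electronic energy with zero-point energy above the separated molecules at ωB97M-V/def2-TZVP//B3LYP-D3(BJ)/def2-SVP in the gas phase. Thermal terms bring us to a 3.3 kcal/mol barrier in enthalpy above the separated molecules at ωB97M-V/def2-TZVP//B3LYP-D3(BJ)/def2-SVP in the gas phase. The step to free energy yields a 16.0 kcal/mol barrier in free energy (harmonic, 1 atm) above the separated molecules at ωB97M-V/def2-TZVP//B3LYP-D3(BJ)/def2-SVP in the gas phase. Treating the low modes after Grimme yields a 16.6 kcal/mol barrier in free energy (low modes after Grimme, 1 atm) above the separated molecules at ωB97M-V/def2-TZVP//B3LYP-D3(BJ)/def2-SVP in the gas phase.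

The standard state of a free energy says at what pressure or concentration each species is taken to be present, and for dissolved species that reference is a fixed molar concentration. On that footing the harmonic treatment comes to a 14.1 kcal/mol barrier in free energy (harmonic, 1 M) above the separated molecules at ωB97M-V/def2-TZVP//B3LYP-D3(BJ)/def2-SVP in the gas phase. The treatment after Grimme comes to a 14.7 kcal/mol barrier in free energy (low modes after Grimme, 1 M) above the separated molecules at ωB97M-V/def2-TZVP//B3LYP-D3(BJ)/def2-SVP in the gas phase.

The count may also start from the complex that the two molecules form. From that zero the calculation has a 7.7 kcal/mol barrier in electronic energy above the complex of the two partners at ωB97M-V/def2-TZVP//B3LYP-D3(BJ)/def2-SVP in the gas phase. The same zero carries a 9.8 kcal/mol barrier in free energy (low modes after Grimme, 1 atm) above the complex of the two partners at ωB97M-V/def2-TZVP//B3LYP-D3(BJ)/def2-SVP in the gas phase.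

Where does the step lead? The path ends with a -27.6 kcal/mol reaction energy in electronic energy between the minima at the two ends of the path at ωB97M-V/def2-TZVP//B3LYP-D3(BJ)/def2-SVP in the gas phase. The geometry level has a -27.4 kcal/mol reaction energy in electronic energy between the minima at the two ends of the path at B3LYP-D3(BJ)/def2-SVP in the gas phase. The step also carries a -33.1 kcal/mol reaction energy in electronic energy between the separate, relaxed molecules of the two sides at ωB97M-V/def2-TZVP//B3LYP-D3(BJ)/def2-SVP in the gas phase. The blind forecast of -26.0 kcal/mol for the reaction energy in electronic energy between the separate, relaxed molecules of the two sides at ωB97M-V/def2-TZVP//B3LYP-D3(BJ)/def2-SVP in the gas phase was 7.1 kcal/mol too high.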